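We begin with what is drawn: `Clc1ccc([N:4]=[N+:1]=[N-:5])cc1.C/[CH:8]=[CH:2]\OC(F)(F)F>>C[C@@H:8]1[N:4](c2ccc(Cl)cc2)[N:1]=[N:5][C@@H:2]1OC(F)(F)F`. N4 carries the para-chlorophenyl ring, C8 carries a methyl group, and C2 carries the trifluoromethoxy group through its oxygen. N4-C8 forms and N5-C2 forms, closing a ring of five atoms.

Now we make one change on the alkene. In `C/[CH:8]=[CH:2]\CC#N` the cyanomethyl group takes that place on C2, while the azide `[N-:5]=[N+:1]=[N:4]c1ccc(Cl)cc1` and the methyl group on C8 stay as they are. The varied group sits on C2 itself, at one end of the forming bond N5-C2.

The forecaster reasoned that the methylene insulates the cyano group from the alkene and leaves a weak inductive pull. It reasoned that the oxygen of the trifluoromethoxy group would still donate some density into the alkene. That donation should polarize the alkene and lower the barrier somewhat. The inductive pull of fluorine and the size of the group beside C2 should offset part of that gain. The forecaster expected the donation to outweigh these penalties and give the trifluoromethoxy member the lower barrier. It also guessed a figure for the gap between the two.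

The setting, unless another is named: electronic energy, ωB97M-V/def2-TZVP//B3LYP-D3(BJ)/def2-SVP, the gas phase, with a barrier measured from the complex of the two partners. The blind forecast that the trifluoromethoxy member would have the lower barrier does not hold: the barrier in electronic energy above the complex of the two partners at ωB97M-V/def2-TZVP//B3LYP-D3(BJ)/def2-SVP in the gas phase for the cyanomethyl member, 23.1 kcal/mol, is lower than that for the trifluoromethoxy member, 28.0 kcal/mol. As for the size of the gap, the blind forecast of 1.5 kcal/mol for the gap by which the trifluoromethoxy member would lie below the other, both barriers taken in electronic energy above the complex of the two partners at ωB97M-V/def2-TZVP//B3LYP-D3(BJ)/def2-SVP in the gas phase, came out 6.4 kcal/mol too large. In the calculation, the barrier in electronic energy above the complex of the two partners at ωB97M-V/def2-TZVP//B3LYP-D3(BJ)/def2-SVP in the gas phase of the trifluoromethoxy member lies 4.9 kcal/mol above that of the cyanomethyl member.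

Now we stand at the two transition states and take the bonds one at a time. The bond to ask about is N5-C2, at the carbon that carries the change. Bond orders are Wiberg bond orders in the IAO basis and charges are IAO charges, at B3LYP-D3(BJ)/def2-SVP. The two members are about the same in the N5-C2 distance, the charge on N4 and the charge on N5, all at the transition state. We move along the alkene to the other forming bond, at the methyl end, where N4-C8 at the transition state of the cyanomethyl member, 2.22 Å, is longer than that bond at the transition state of the trifluoromethoxy member, 2.18 Å. Inside each member we can hold the two forming bonds against each other: N4-C8 at the transition state of the cyanomethyl member, 2.22 Å, is longer than N5-C2, 2.11 Å, and N4-C8 at the transition state of the trifluoromethoxy member, 2.18 Å, is longer than N5-C2, 2.09 Å. For the place of these structures along the path, the transition state is early in both members.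

Now the charges on the two alkene carbons, beginning where the group was changed: the charge on C2 at the transition state of the cyanomethyl member, -0.14 e, is more negative than that at the transition state of the trifluoromethoxy member, 0.03 e. Next, at the methyl end, the charge on C8 at the transition state of the cyanomethyl member, -0.07 e, is more positive than that at the transition state of the trifluoromethoxy member, -0.10 e.

We finish with the two products, `C[C@H]1[C@@H](OC(F)(F)F)N=NN1c1ccc(Cl)cc1` and `C[C@@H]1[C@H](CC#N)N=NN1c1ccc(Cl)cc1`. For the whole step, the reaction energy in electronic energy between the minima at the two ends of the path at ωB97M-V/def2-TZVP//B3LYP-D3(BJ)/def2-SVP in the gas phase for the cyanomethyl member, -27.4 kcal/mol, is lower than that for the trifluoromethoxy member, -23.2 kcal/mol.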